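Student: How high is the barrier for this step, and how far does the number differ from one level of theory to the next?

Tutor: Let us start with the drawing, which is `CC(C)(c1cccc(Cl)c1)[C:8]#[CH:7].Cl[B:3](Cl)[Cl:6]>>CC(C)(c1cccc(Cl)c1)/[C:8](=[CH:7]/[Cl:6])[B:3](Cl)Cl`. On the left, C7 is the terminal carbon of the triple bond and carries one hydrogen, while C8 carries a carbon with two methyl groups and a chlorophenyl ring. The other molecule has boron, B3, with three chlorines on it, and Cl6 is one of those three. On the right, C8 carries B3 with its two remaining chlorines, and C7 carries Cl6 beside its hydrogen. So C8-B3 forms, C7-Cl6 forms and B3-Cl6 breaks, and the link between C7 and C8 is drawn triple on the left and double on the right. As drawn, from left to right, this step is a haloboration of an alkyne, boron and the halogen adding to one side over four centres.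

The saddle point of this step and the minima on both sides were optimised at B3LYP-D3(BJ)/def2-SVP, and every other level here is a single point on those geometries. What does it cost to reach that saddle point? How far does the number differ from level to level? And what does the whole step release?

The setting, unless another is named: electronic energy, B3LYP-D3(BJ)/def2-SVP, the gas phase, with a barrier measured from the separated molecules. We take the shifts before the barriers, and we begin with the one other level that keeps the same basis set. From B3LYP-D3(BJ)/def2-SVP to PBE0-D3(BJ)/def2-SVP//B3LYP-D3(BJ)/def2-SVP the barrier, counted from the separated molecules, falls by 2.6 kcal/mol; both barriers are in electronic energy in the gas phase. Three levels remain, and each has the other basis set. Beginning with the same functional, from B3LYP-D3(BJ)/def2-SVP to B3LYP-D3(BJ)/def2-TZVP//B3LYP-D3(BJ)/def2-SVP the barrier, counted from the separated molecules, rises by 4.9 kcal/mol; both barriers are in electronic energy in the gas phase. Turning to the next level, from B3LYP-D3(BJ)/def2-SVP to M06-2X/def2-TZVP//B3LYP-D3(BJ)/def2-SVP the barrier, counted from the separated molecules, rises by 7.4 kcal/mol; both barriers are in electronic energy in the gas phase. And for the last of the three, from B3LYP-D3(BJ)/def2-SVP to ωB97M-V/def2-TZVP//B3LYP-D3(BJ)/def2-SVP the barrier, counted from the separated molecules, rises by 4.9 kcal/mol; both barriers are in electronic energy in the gas phase.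

Now the barriers themselves, in the same order. The calculation starts from a barrier of 13.9 kcal/mol in electronic energy above the separated molecules at B3LYP-D3(BJ)/def2-SVP in the gas phase. The first single point gives a barrier of 11.3 kcal/mol in electronic energy above the separated molecules at PBE0-D3(BJ)/def2-SVP//B3LYP-D3(BJ)/def2-SVP in the gas phase. Next comes a barrier of 18.8 kcal/mol in electronic energy above the separated molecules at B3LYP-D3(BJ)/def2-TZVP//B3LYP-D3(BJ)/def2-SVP in the gas phase. After that stands a barrier of 21.3 kcal/mol in electronic energy above the separated molecules at M06-2X/def2-TZVP//B3LYP-D3(BJ)/def2-SVP in the gas phase, and the last level gives a barrier of 18.8 kcal/mol in electronic energy above the separated molecules at ωB97M-V/def2-TZVP//B3LYP-D3(BJ)/def2-SVP in the gas phase.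

That leaves the step as a whole, again in the same order. Its starting point is a reaction energy that comes to -20.2 kcal/mol in electronic energy between the separate, relaxed molecules of the two sides at B3LYP-D3(BJ)/def2-SVP in the gas phase. The first single point yields a reaction energy that comes to -23.0 kcal/mol in electronic energy between the separate, relaxed molecules of the two sides at PBE0-D3(BJ)/def2-SVP//B3LYP-D3(BJ)/def2-SVP in the gas phase. Then we have a reaction energy that comes to -16.1 kcal/mol in electronic energy between the separate, relaxed molecules of the two sides at B3LYP-D3(BJ)/def2-TZVP//B3LYP-D3(BJ)/def2-SVP in the gas phase. Next stands a reaction energy that comes to -14.1 kcal/mol in electronic energy between the separate, relaxed molecules of the two sides at M06-2X/def2-TZVP//B3LYP-D3(BJ)/def2-SVP in the gas phase. The last level yields a reaction energy that comes to -15.8 kcal/mol in electronic energy between the separate, relaxed molecules of the two sides at ωB97M-V/def2-TZVP//B3LYP-D3(BJ)/def2-SVP in the gas phase.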